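Four bonds to hydrogen have to change in `Fc1ccccc1[CH2:1][OH:9].CC(C)[CH:4]=[O:7]>>Fc1ccccc1[CH:1]=[O:9].CC(C)[CH2:4][OH:7]`: H1-C1 and O9-H9 break in the alcohol, while H1-C4 and H9-O7 form on the other molecule. C1-O9 rises to a double bond, and C4-O7 drops to a single bond. C1 stands on a benzene ring with a fluorine on the neighbouring ring carbon, and C4 carries an isopropyl group; neither group changes its bonds in the step as drawn.

The step drawn here, read from left to right, is an uncatalysed transfer of two hydrogens from an alcohol to a carbonyl group.

The saddle point between the two sides and the minima on both sides were optimised at B3LYP-D3(BJ)/def2-SVP, and each other level named below is a single point on those structures. What does the dispersion term contribute to the barrier of this one saddle point? What does the step to PBE0-D3(BJ)/def2-SVP do to it, and what the step to PBE0-D3(BJ)/def2-TZVP? And how high is the barrier at each level?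

For all that comes next, the level is B3LYP-D3(BJ)/def2-SVP in the gas phase and the energies are given in electronic energy, unless something else is named; a barrier is counted from the separated molecules. The dispersion term is the place to begin: at B3LYP-D3(BJ)/def2-SVP, in electronic energy, the D3(BJ) dispersion term lowers the barrier, counted from the separated molecules, by 7.0 kcal/mol. PBE0-D3(BJ)/def2-SVP keeps the basis set and changes the functional. In electronic energy in the gas phase, the change from B3LYP-D3(BJ)/def2-SVP to PBE0-D3(BJ)/def2-SVP//B3LYP-D3(BJ)/def2-SVP lowers the barrier, counted from the separated molecules, by 1.8 kcal/mol. PBE0-D3(BJ)/def2-TZVP differs from the geometry's own level in functional and in basis set. In electronic energy in the gas phase, the change from B3LYP-D3(BJ)/def2-SVP to PBE0-D3(BJ)/def2-TZVP//B3LYP-D3(BJ)/def2-SVP raises the barrier, counted from the separated molecules, by 2.1 kcal/mol.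

Now the barriers themselves, in that same order of levels. Keeping the structures of the saddle point and of the minima on both sides as B3LYP-D3(BJ)/def2-SVP gave them, the barrier in electronic energy above the separated molecules in the gas phase is 15.7 kcal/mol at B3LYP-D3(BJ)/def2-SVP, 22.7 kcal/mol at B3LYP/def2-SVP, 13.9 kcal/mol at PBE0-D3(BJ)/def2-SVP and 17.8 kcal/mol at PBE0-D3(BJ)/def2-TZVP.

There remains the balance between the two sides of the step, with the saddle point left aside. For the step as a whole the calculation assigns a -2.4 kcal/mol reaction energy in electronic energy between the separate, relaxed molecules of the two sides at B3LYP-D3(BJ)/def2-SVP in the gas phase. Next comes a -2.4 kcal/mol reaction energy in electronic energy between the separate, relaxed molecules of the two sides at B3LYP/def2-SVP//B3LYP-D3(BJ)/def2-SVP in the gas phase. Then stands a -1.8 kcal/mol reaction energy in electronic energy between the separate, relaxed molecules of the two sides at PBE0-D3(BJ)/def2-SVP//B3LYP-D3(BJ)/def2-SVP in the gas phase, and the series closes with a -1.6 kcal/mol reaction energy in electronic energy between the separate, relaxed molecules of the two sides at PBE0-D3(BJ)/def2-TZVP//B3LYP-D3(BJ)/def2-SVP in the gas phase. Outside that comparison, ωB97M-V/def2-TZVP, which benchmarks usually find more accurate, gives this step a barrier of 25.1 kcal/mol on the same geometries.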